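`CS/[CH:7]=[CH:1]/[CH:3]=[CH2:9].CN(C)C(=O)[C:5]#[CH:6]`

Two bonds to make, C9-C5 and C7-C6, and none to break outright: `CS/[CH:7]=[CH:1]/[CH:3]=[CH2:9].CN(C)C(=O)[C:5]#[CH:6]>>CS[C@H:7]1[CH:1]=[CH:3][CH2:9][C:5](C(=O)N(C)C)=[CH:6]1`. Reading the drawing, C1-C7 drops to a single bond, C9-C3 drops to a single bond and C3-C1 rises to a double bond. On the other partner, the triple bond C5-C6 ends up as a double bond. C7 carries the sulfur with its methyl group, C9 is the methylene end of the chain, C5 carries the dimethylamide group and C6 carries a hydrogen. C9 joins the amide-bearing carbon, C7 joins the hydrogen-bearing one, and the drawn product has a ring through C7, C1, C3, C9, C5 and C6.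

The step drawn here, read from left to right, is a Diels-Alder reaction with an alkyne as the dienophile. Turning an acyl group about its bond to the alkyne carbon can give more than one saddle point, and only one of them is given here, so its barrier is not shown to be the lowest; a check of eight reactions of amide, aldehyde, trifluoromethyl ketone and diester alkynes (b3lyp-d3bj with def2-svp, up to five starts each) found two to four, the two lowest about the same in height on six, close on two.

Note to self on method: the saddle point and the minima on both sides were optimised at B3LYP-D3(BJ)/def2-SVP, and every other level here is a single point on those geometries. At the saddle point the reacting atoms form a ring of six atoms. Three things to pin down. How high is the barrier at each level? What does the reaction energy come to at each level? How far does each single point sit from the level of the geometries?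

The level is B3LYP-D3(BJ)/def2-SVP in the gas phase, the energies are given in electronic energy and a barrier is counted from the separated molecules, unless something else is named. The optimised saddle point itself has a barrier that comes to 12.5 kcal/mol above the separated molecules, in electronic energy at B3LYP-D3(BJ)/def2-SVP in the gas phase. Keeping the name and taking the other basis set of that family of calculations, the same geometries bring a barrier that comes to 11.8 kcal/mol above the separated molecules, in electronic energy at B3LYP-D3(BJ)/6-31G(d)//B3LYP-D3(BJ)/def2-SVP in the gas phase. Then the name changes, with the basis set of the optimisations, and those geometries bring a barrier that comes to 16.7 kcal/mol above the separated molecules, in electronic energy at ωB97X-D/def2-SVP//B3LYP-D3(BJ)/def2-SVP in the gas phase. The same name with the remaining basis set brings a barrier that comes to 19.7 kcal/mol above the separated molecules, in electronic energy at ωB97X-D/def2-TZVP//B3LYP-D3(BJ)/def2-SVP in the gas phase. The third name on my list comes with that basis set too and brings a barrier that comes to 17.9 kcal/mol above the separated molecules, in electronic energy at ωB97M-V/def2-TZVP//B3LYP-D3(BJ)/def2-SVP in the gas phase.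

Now the reaction energies, in the same order of levels. The geometries' own level gives a reaction energy of -68.0 kcal/mol between the separate, relaxed molecules of the two sides, in electronic energy at B3LYP-D3(BJ)/def2-SVP in the gas phase. Next on the list stands a reaction energy of -68.6 kcal/mol between the separate, relaxed molecules of the two sides, in electronic energy at B3LYP-D3(BJ)/6-31G(d)//B3LYP-D3(BJ)/def2-SVP in the gas phase. The third entry is a reaction energy of -73.7 kcal/mol between the separate, relaxed molecules of the two sides, in electronic energy at ωB97X-D/def2-SVP//B3LYP-D3(BJ)/def2-SVP in the gas phase. Then comes a reaction energy of -65.3 kcal/mol between the separate, relaxed molecules of the two sides, in electronic energy at ωB97X-D/def2-TZVP//B3LYP-D3(BJ)/def2-SVP in the gas phase. The list closes with a reaction energy of -65.7 kcal/mol between the separate, relaxed molecules of the two sides, in electronic energy at ωB97M-V/def2-TZVP//B3LYP-D3(BJ)/def2-SVP in the gas phase.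

Back to the barrier, in that order once more, now as the distance of each single point from the level of the geometries. Taking the first single point, with B3LYP-D3(BJ)/def2-SVP as the reference, B3LYP-D3(BJ)/6-31G(d)//B3LYP-D3(BJ)/def2-SVP moves the barrier, counted from the separated molecules, by no more than 0.7 kcal/mol, in electronic energy in the gas phase: the two values count as about the same. For the second, with B3LYP-D3(BJ)/def2-SVP as the reference, ωB97X-D/def2-SVP//B3LYP-D3(BJ)/def2-SVP gives a barrier, counted from the separated molecules, that is 4.2 kcal/mol higher, in electronic energy in the gas phase. For the third, with B3LYP-D3(BJ)/def2-SVP as the reference, ωB97X-D/def2-TZVP//B3LYP-D3(BJ)/def2-SVP gives a barrier, counted from the separated molecules, that is 7.2 kcal/mol higher, in electronic energy in the gas phase. Last on my list, with B3LYP-D3(BJ)/def2-SVP as the reference, ωB97M-V/def2-TZVP//B3LYP-D3(BJ)/def2-SVP gives a barrier, counted from the separated molecules, that is 5.4 kcal/mol higher, in electronic energy in the gas phase.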